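`[H]/[N:8]=[N:6]\C.C[C:1](=O)[NH2:3]`

Four atoms carry the whole change: C1, N3, N6 and N8, and at the saddle point they close a ring of four atoms. What has to be known about the step is read from the structures. The amide `C[C:1](=O)[NH2:3]` holds C1, its carbonyl carbon, bonded to N3, the amino nitrogen. The partner `[H]/[N:8]=[N:6]\C` holds N6, which bears a methyl group, joined by a double bond to N8, which bears a hydrogen. In the product `C[N:6]([NH:8][NH2:3])[C:1](C)=O` the acetyl carbon sits on N6 and the amino nitrogen sits on N8. Hence N6-C1 forms, N8-N3 forms, C1-N3 breaks, and N6-N8 drops to a single bond. In effect the two nitrogen atoms of the double bond are inserted between the acetyl group and the amino group.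

How high is the saddle point of such an exchange? A sceptic asks another thing at once: a height by which convention? For what comes next, the level is B3LYP-D3(BJ)/def2-SVP in the gas phase and the energies are given in electronic energy, unless something else is named; a barrier is counted from the separated molecules. The saddle point and the minima on both sides were optimised at that level, and every other level is a single point on those geometries.

What does a change of level do to the number? Taking away the dispersion term while keeping the basis set is one change that can be asked about: going from B3LYP-D3(BJ)/def2-SVP to B3LYP/def2-SVP//B3LYP-D3(BJ)/def2-SVP, in electronic energy in the gas phase, raises the barrier, counted from the separated molecules, by 5.1 kcal/mol. Then comes a level with another name and another basis set, and here going from B3LYP-D3(BJ)/def2-SVP to M06-2X/def2-TZVP//B3LYP-D3(BJ)/def2-SVP, in electronic energy in the gas phase, raises the barrier, counted from the separated molecules, by 6.9 kcal/mol. For the remaining level the computed answer is that going from B3LYP-D3(BJ)/def2-SVP to ωB97M-V/def2-TZVP//B3LYP-D3(BJ)/def2-SVP, in electronic energy in the gas phase, raises the barrier, counted from the separated molecules, by 6.2 kcal/mol.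

And the heights themselves, level by level? In the calculation, on the geometries optimised at B3LYP-D3(BJ)/def2-SVP, the saddle point's and those of the minima on both sides, the barrier in electronic energy above the separated molecules in the gas phase comes to 57.8 kcal/mol at B3LYP-D3(BJ)/def2-SVP, 63.0 kcal/mol at B3LYP/def2-SVP, 64.8 kcal/mol at M06-2X/def2-TZVP and 64.1 kcal/mol at ωB97M-V/def2-TZVP.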